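Trust nothing here that cannot be read off the structures. At the reactant end of the path lie two molecules, and a sceptic starts from their drawn structures: `[N-:5]=[N+:3]=[O:7].CC(=O)N(C)C[C:4]#[CH:8]>>CC(=O)N(C)C[c:4]1[n:5][n:3][o:7][cH:8]1`. As drawn, from left to right, this step is a 1,3-dipolar cycloaddition of nitrous oxide to an alkyne.

Look at each partner in turn. In `[N-:5]=[N+:3]=[O:7]` the chain of three atoms runs N5, N3, O7, with N3 in the middle. In `CC(=O)N(C)C[C:4]#[CH:8]` the triple bond joins C4 and C8; C8 carries a hydrogen, and C4 carries a methylene group attached to an amide nitrogen. Now compare the two sides of the drawing. The two bonds that form are O7-C8 and N5-C4, so each end of the chain meets one carbon of the triple bond. On the right N5 is bound to C4, the carbon with the methylene group, and O7 to C8, the carbon with the hydrogen. The amide group and the methylene group are drawn alike on both sides. C4, N5, N3, O7 and C8 then stand in a ring of five atoms. C8-C4 is drawn triple on the left, O7-N3 and N3-N5 double, and on the right each stands as a bond of that ring.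

That much the structures give. Distances and energies have to come from the calculation. The level is B3LYP-D3(BJ)/def2-SVP in the gas phase, the energies are given in electronic energy and a barrier is counted from the complex of the two partners, unless something else is named. By bond order is meant the Wiberg bond order in the IAO basis, by charge the IAO charge.

How long are O7-C8 and N5-C4 on the way up to the saddle point, and at what energy? 24% of the way along the stretch of the path in which the bonds change, the electronic energy at B3LYP-D3(BJ)/def2-SVP in the gas phase lies 25.0 kcal/mol above the complex of the two partners; O7-C8 measures 2.21 Å (bond order 0.19), N5-C4 measures 2.15 Å (0.24).

Where does the transition state lie? The transition state comes at 34% of the stretch of the path in which the bonds change. How high does the path stand there? The path's own figure is a barrier of 26.5 kcal/mol in electronic energy above the complex of the two partners at B3LYP-D3(BJ)/def2-SVP in the gas phase. Beside it stands a barrier of 30.5 kcal/mol in electronic energy above the complex of the two partners at ωB97M-V/def2-TZVP//B3LYP-D3(BJ)/def2-SVP in the gas phase. How far have the forming bonds come at that point? At the transition state the two forming bonds stand, on average, at 27% of their change in bond order; under 40% counts as early and over 60% as late, so it is early; the per cent of the stretch measures something else, the place on the way. Along the path the bonds change in one stage.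

On the far side of the saddle point, what do O7-C8 and N5-C4 measure? 96% of the way along the stretch of the path in which the bonds change, the electronic energy at B3LYP-D3(BJ)/def2-SVP in the gas phase lies 30.2 kcal/mol below the complex of the two partners; O7-C8 measures 1.44 Å (bond order 1.07), N5-C4 measures 1.43 Å (1.16). At 96% of that stretch the path is not yet at its end: the energy there lies 10.8 kcal/mol above the minimum at the product end of the path. The calculation gives a -41.0 kcal/mol reaction energy in electronic energy between the minima at the two ends of the path at B3LYP-D3(BJ)/def2-SVP in the gas phase.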